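`C[C:6]1(C)[C:7](=O)[CH:5]=[C:1]1c1ccco1`

Take the reactant as drawn and begin with what sits on each reacting atom. C6 carries two methyl groups. C7 is a carbonyl carbon, double-bonded to its oxygen. C5 carries one hydrogen. C1 carries a furyl group, joined through the furan carbon next to the furan oxygen. The reactant holds a four-membered ring with one carbon-carbon double bond in it. You will find that double bond between C1 and C5, while C6 links C1 to C7.

Here is the step you are going to think through: `C[C:6]1(C)[C:7](=O)[CH:5]=[C:1]1c1ccco1>>C[C:6](C)=[C:1](c1ccco1)[CH:5]=[C:7]=O`. As drawn, from left to right, this step is an electrocyclic ring opening of a cyclobutenone to a vinylketene.

What has to happen to the bonds? You can read that off the two sides. C7-C6 breaks. C7-C5 rises to a double bond. C1-C6 rises to a double bond. C5-C1 drops to a single bond. The oxygen stays on C7, and the methyl groups and the furyl group stay on their carbons.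

What should you expect from these structures? The forecaster reasoned that the electrons should move in one cyclic flow. It concluded that no intermediate should form, and that the path should pass a single saddle. It pictured one continuous descent from that saddle to the open ketene. The forecaster judged the opening to be close to thermoneutral or mildly exothermic in electronic energy. It inferred that the transition state should sit near the middle of the coordinate. For the height, the forecaster argued that opening the four-membered ring should temper the cost of breaking a carbon-carbon bond. It expected help from the furyl group, which should conjugate with the emerging diene and the ketene. It also expected the two methyl groups to assist. The forecaster inferred one figure for the barrier from these arguments.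

Now to the calculation, and two conventions come before anything else. Energies are given in electronic energy at B3LYP-D3(BJ)/def2-SVP in the gas phase, unless something else is named, and a barrier is counted from the minimum at the reactant end of the path. By bond order is meant the Wiberg bond order in the IAO basis.

Walk along the path from the reactant end, and keep your eye on C7-C6, the bond that breaks. How long is it near the start of the stretch, and how high does the molecule stand there? 1% into the stretch of the path in which the bonds change, the electronic energy at B3LYP-D3(BJ)/def2-SVP in the gas phase stands at 12.8 kcal/mol above the minimum at the reactant end of the path; C7-C6 is 1.65 Å long (bond order 0.84).

Where does the transition state lie? The transition state lies at 52% of the stretch of the path in which the bonds change. And what does the same bond look like at that saddle? 52% into the stretch of the path in which the bonds change, the electronic energy at B3LYP-D3(BJ)/def2-SVP in the gas phase stands at 28.2 kcal/mol above the minimum at the reactant end of the path; C7-C6 is 2.13 Å long (bond order 0.39).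

How high is the saddle? The climb to it comes out as a 28.2 kcal/mol barrier in electronic energy above the minimum at the reactant end of the path at B3LYP-D3(BJ)/def2-SVP in the gas phase. Beside it stands a 31.4 kcal/mol barrier in electronic energy above the minimum at the reactant end of the path at ωB97M-V/def2-TZVP//B3LYP-D3(BJ)/def2-SVP in the gas phase. The blind forecast of 29.0 kcal/mol for the barrier in electronic energy above the minimum at the reactant end of the path at B3LYP-D3(BJ)/def2-SVP in the gas phase lies 0.8 kcal/mol over the calculated value and counts as a hit.

How far has the breaking bond come by this stage? C7-C6 reaches half of its change at 46% of the stretch of the path in which the bonds change. As to the place of the saddle on the path, the blind forecast that the transition state would be central holds: judged by how far the bond changes have come, the transition state is central.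

Next, go over to the far side of the saddle, where the same bond is still the one to watch. 74% into the stretch of the path in which the bonds change, the electronic energy at B3LYP-D3(BJ)/def2-SVP in the gas phase stands at 24.3 kcal/mol above the minimum at the reactant end of the path; C7-C6 is 2.37 Å long (bond order 0.17). The point at 74% of that stretch is not the path's end: its energy stands 21.0 kcal/mol above the minimum at the product end of the path. The calculation gives a reaction energy of 3.3 kcal/mol in electronic energy between the minima at the two ends of the path at B3LYP-D3(BJ)/def2-SVP in the gas phase. At this level the opening is endothermic, and lies uphill of the blind forecast that it would be close to thermoneutral or mildly exothermic. The blind forecast that the path would run in one stage holds: along the path the bonds change in one stage.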